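Start with the groups on the reacting atoms in `C/[C:9](c1cccc(Cl)c1)=[S+:6]\[O-:3].FC(F)(F)[C:4]#[CH:5]>>C[C@:9]1(c2cccc(Cl)c2)[S:6][O:3][C:4](C(F)(F)F)=[CH:5]1`. You can see that C9 carries a methyl group and a chlorophenyl ring, and that it is double-bonded to S6. S6 has a formal positive charge and O3, bonded to it, a formal negative one. On the other partner, C4 bears the trifluoromethyl group, while C5 carries only a hydrogen.

Which bonds have to change? C9-C5 and O3-C4 form, C9-S6 drops to a single bond, and C5-C4 becomes a double bond. A ring of five atoms closes: C9, S6, O3, C4 and C5.

As drawn, from left to right, this step is a 1,3-dipolar cycloaddition of a sulfine (a thiocarbonyl oxide) to an alkyne.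

How high should the barrier be? The forecaster reasoned that the methyl and aryl groups would enrich the carbon end of the dipole. It reasoned that the trifluoromethyl group would pull electron density out of the alkyne. It thought the frontier orbitals should match reasonably well. Against this it expected poor overlap at the carbon-sulfur end, a twist of the aryl ring out of conjugation and a stiff alkyne that would have to bend.

And the reaction energy? The forecaster reasoned that the gain of two strong sigma bonds should outweigh the loss of a weak carbon-sulfur pi bond and one pi component of the alkyne. It expected lost aryl conjugation and the new ring to temper that gain.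

Now turn to the calculation. Energies are given in electronic energy at ωB97M-V/def2-TZVP//B3LYP-D3(BJ)/def2-SVP in the gas phase, unless something else is named, and a barrier is counted from the separated molecules.

So how high is the saddle point? The calculation places it at a barrier in electronic energy above the separated molecules at ωB97M-V/def2-TZVP//B3LYP-D3(BJ)/def2-SVP in the gas phase that comes to 19.5 kcal/mol. The blind forecast of 20.0 kcal/mol for the barrier in electronic energy above the separated molecules at ωB97M-V/def2-TZVP//B3LYP-D3(BJ)/def2-SVP in the gas phase lies 0.5 kcal/mol over the calculated value and counts as a hit.

That is only one way to quote this barrier, so walk through the other kinds of energy. With the zero-point correction you have a barrier in electronic energy with zero-point energy above the separated molecules at ωB97M-V/def2-TZVP//B3LYP-D3(BJ)/def2-SVP in the gas phase that comes to 20.3 kcal/mol. Enthalpy comes next, as a barrier in enthalpy above the separated molecules at ωB97M-V/def2-TZVP//B3LYP-D3(BJ)/def2-SVP in the gas phase that comes to 19.9 kcal/mol.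

What is the free energy of activation? It is the difference between the saddle point and the starting molecules in the thermodynamic potential that governs a step at constant temperature and pressure, taken in their chosen standard state.

Here you find a barrier in free energy (harmonic, 1 atm) above the separated molecules at ωB97M-V/def2-TZVP//B3LYP-D3(BJ)/def2-SVP in the gas phase that comes to 32.9 kcal/mol. Treat the low modes differently and you have a barrier in free energy (low modes after Grimme, 1 atm) above the separated molecules at ωB97M-V/def2-TZVP//B3LYP-D3(BJ)/def2-SVP in the gas phase that comes to 34.1 kcal/mol. Change the standard state and the harmonic treatment shows a barrier in free energy (harmonic, 1 M) above the separated molecules at ωB97M-V/def2-TZVP//B3LYP-D3(BJ)/def2-SVP in the gas phase that comes to 31.1 kcal/mol. The same standard state with the other low-mode treatment shows a barrier in free energy (low modes after Grimme, 1 M) above the separated molecules at ωB97M-V/def2-TZVP//B3LYP-D3(BJ)/def2-SVP in the gas phase that comes to 32.2 kcal/mol.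

What if you keep the geometries and vary the level? With the saddle point and the minima on both sides kept as optimised at B3LYP-D3(BJ)/def2-SVP, the barrier in electronic energy above the separated molecules in the gas phase comes to 10.5 kcal/mol at B3LYP-D3(BJ)/def2-SVP, 12.7 kcal/mol at M06-2X/6-31G(d), 17.1 kcal/mol at PBE0-D3(BJ)/def2-TZVP and 19.5 kcal/mol at ωB97M-V/def2-TZVP. Look at the shifts one at a time. Set against B3LYP-D3(BJ)/def2-SVP, M06-2X/6-31G(d)//B3LYP-D3(BJ)/def2-SVP raises the barrier, counted from the separated molecules, by 2.2 kcal/mol, both in electronic energy in the gas phase. Likewise, set against B3LYP-D3(BJ)/def2-SVP, PBE0-D3(BJ)/def2-TZVP//B3LYP-D3(BJ)/def2-SVP raises the barrier, counted from the separated molecules, by 6.6 kcal/mol, both in electronic energy in the gas phase.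

Where does the step lead? The path ends at a reaction energy in electronic energy between the minima at the two ends of the path at ωB97M-V/def2-TZVP//B3LYP-D3(BJ)/def2-SVP in the gas phase that comes to -48.2 kcal/mol. The geometry's own level has a reaction energy in electronic energy between the minima at the two ends of the path at B3LYP-D3(BJ)/def2-SVP in the gas phase that comes to -54.9 kcal/mol. The separate molecules give a reaction energy in electronic energy between the separate, relaxed molecules of the two sides at ωB97M-V/def2-TZVP//B3LYP-D3(BJ)/def2-SVP in the gas phase that comes to -52.0 kcal/mol. The blind forecast of -36.0 kcal/mol for the reaction energy in electronic energy between the separate, relaxed molecules of the two sides at ωB97M-V/def2-TZVP//B3LYP-D3(BJ)/def2-SVP in the gas phase lies 16.0 kcal/mol over the calculated value.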